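`COC(=O)C[N+:7](=[CH2:8])[B-:4](F)(F)[CH2:3]/[CH:6]=[CH:1]/C`

Question: which bonds are new and which are gone on the product side of this step?

The ring of six atoms in which the bonds change, C1, C6, C3, B4, N7 and C8, is found in the step `COC(=O)C[N+:7](=[CH2:8])[B-:4](F)(F)[CH2:3]/[CH:6]=[CH:1]/C>>COC(=O)C[N:7]([CH2:8][C@@H:1](C)[CH:6]=[CH2:3])[B:4](F)F`. As drawn, from left to right, this step is a transfer of the allyl group from boron to the imine carbon within the adduct of an allylborane with an imine, over a ring of six, giving an aminoborane.

On the reactant side stands one molecule, `[CH2:8]=[N+:7](CC(=O)OC)[B-:4](F)(F)[CH2:3]/[CH:6]=[CH:1]/C`, with a positive formal charge on N7 and a negative one on B4. N7 is doubly bonded to the methylene carbon C8 and carries the ester group through a second methylene. B4 bears two fluorine atoms and holds the chain at its methylene end, C3. In that chain C6 and C1 share a double bond, drawn trans, and C1 carries a methyl group. On the product side there is again one molecule, `[CH2:3]=[CH:6][C@H:1](C)[CH2:8][N:7](CC(=O)OC)[B:4](F)F`, which is neutral and has no formal charge on any atom. The new bond is C1-C8, between the methyl-bearing alkene carbon and the former imine carbon. The bond that is gone is C3-B4. C6-C3 rises to a double bond, and C3 ends as a terminal methylene. C1-C6 drops to a single bond, and N7-C8 drops to a single bond as well. C1 is now a stereocentre, with one configuration drawn, and B4 now has three bonds.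

Each reaction energy is the difference between the reactant and the product, each at its lowest located minimum: what the product side has, less what the reactant side has; in this class one molecule becomes another; the level is B3LYP-D3(BJ)/def2-SVP in the gas phase, for geometries and harmonic frequencies too; 298.15 K, every species an ideal gas at 1 atm; the entropy term means minus the temperature times the entropy of the product side less that of the reactant side, so lost entropy shows as a plus. The correction of this step is +1.1 kcal/mol: its reaction energy is -24.3 kcal/mol in electronic energy and -23.2 kcal/mol in free energy. The correction splits into +1.7 kcal/mol from zero-point energy and thermal enthalpy and -0.6 kcal/mol from the entropy term. Taking every class together, over 17,607 computed steps in which one molecule becomes another, none larger than 26 non-hydrogen atoms, the corrections have their median at +0.1 kcal/mol; -1.6 kcal/mol to +3.1 kcal/mol holds four in five; for any such step of a class not counted here the rule by the count of molecules lets the electronic reaction energy stand as the estimate; margin 3.0 kcal/mol. Narrowed to this class (192 counted steps) the median correction is +1.5 kcal/mol and four in five fall between +0.5 kcal/mol and +2.6 kcal/mol; this step lies inside that range. On a further step of the class the estimate of the reaction energy in free energy is its electronic reaction energy plus 1.5 kcal/mol, with a margin of 1.1 kcal/mol, which is that range's greatest distance from the median and holds at least four in five of the counted corrections; a margin here is on the correction alone, not on the reaction energy's own accuracy; 1.1 kcal/mol on a median correction of 1.5 kcal/mol: more than half: what the class adds for a further step is the direction of the correction more than a number. Worked on this step, the rule by the count of molecules keeps -24.3 kcal/mol; the calculation has -23.2 kcal/mol; the two lie 1.1 kcal/mol apart, inside the count's margin of 3.0 kcal/mol. The class's rule yields -24.3 kcal/mol plus 1.5 kcal/mol, that is -22.8 kcal/mol, and leaves 0.4 kcal/mol to the computed -23.2 kcal/mol: inside the class's margin of 1.1 kcal/mol; the nearer estimate is the class's.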